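`Fc1ccccc1[C:7]#[N+:9][S-:4].C[C:8]#[C:5]Br>>C[c:8]1[c:7](-c2ccccc2F)[n:9][s:4][c:5]1Br`

`Fc1ccccc1[C:7]#[N+:9][S-:4].C[C:8]#[C:5]C(F)(F)F>>C[c:8]1[c:7](-c2ccccc2F)[n:9][s:4][c:5]1C(F)(F)F`

Each of the two reactions drawn here, read from left to right, is a 1,3-dipolar cycloaddition of a nitrile sulfide to an alkyne.

One thing differs between the two structures: the group on C5 of the alkyne, a bromine atom in the bromo member and a trifluoromethyl group in the trifluoromethyl member. Everything else is shared. Both members start from the same nitrile sulfide: an ortho-fluorophenyl ring attached to C7, with C7 triple-bonded to N9 and N9 bonded to the terminal sulfur S4. As drawn, N9 carries a formal positive charge and S4 a formal negative one. The partner in each member is an internal alkyne, C8 triple-bonded to C5, with a methyl group on C8.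

Two new bonds form, the same two in both members: C7-C8 joins the nitrile carbon to the methyl-bearing alkyne carbon, and S4-C5 joins the terminal sulfur to the alkyne carbon that carries the changed group. No bond breaks. C7-N9 and C8-C5 stay in place as ring bonds, each drawn triple on the left and as part of the ring on the right. The changed group therefore sits directly on a reacting atom: C5 is one end of S4-C5.

Each product is an isothiazole, a five-membered ring with sulfur and nitrogen adjacent. Round the ring the atoms run S4, N9, C7, C8, C5, and every substituent stays on its original atom.

No lower barrier is named where the two lie within 1.0 kcal/mol; the barriers are given in electronic energy, in the gas phase; the zero of both barriers is the separated molecules; no structure is optimised anew for either level: the geometries are those of B3LYP-D3(BJ)/def2-SVP.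

At B3LYP-D3(BJ)/def2-SVP the barrier is 10.5 kcal/mol for the bromo member and 7.2 kcal/mol for the trifluoromethyl member: the trifluoromethyl member has the lower barrier, by 3.3 kcal/mol.

For the bromo member the barrier at B3LYP-D3(BJ)/def2-TZVP is 12.8 kcal/mol, for the trifluoromethyl member it is 10.1 kcal/mol; the gap is 2.7 kcal/mol, and the lower barrier is the trifluoromethyl member's.

Going from B3LYP-D3(BJ)/def2-SVP to B3LYP-D3(BJ)/def2-TZVP, the barrier of the bromo member moves by +2.3 kcal/mol, that of the trifluoromethyl member by +2.9 kcal/mol; taken as the trifluoromethyl member's barrier less the bromo member's, the gap is -3.3 kcal/mol at B3LYP-D3(BJ)/def2-SVP and -2.7 kcal/mol at B3LYP-D3(BJ)/def2-TZVP, a move of 0.6 kcal/mol.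

Across 312 counted pairs of 247 reactions in this class, 2.2 kcal/mol is the median size of a barrier's move and 0.2 kcal/mol that of a gap's; eight of ten gaps move by 0.6 kcal/mol or less; among the 99 pairs with a called gap at B3LYP-D3(BJ)/def2-SVP the order is the same at B3LYP-D3(BJ)/def2-TZVP for 81, the other way round for none and too close to call for 18; the count takes in this pair too.

With a further pair of the class in view, carry the gap over from B3LYP-D3(BJ)/def2-SVP to B3LYP-D3(BJ)/def2-TZVP unchanged and allow 0.6 kcal/mol, which covers eight cases of ten; a single barrier is another matter: its median move, 2.2 kcal/mol, is at least twice the gap's, 0.2 kcal/mol; the 0.6 kcal/mol comes from the spread of the gaps' moves and says nothing of the error of either level.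

The gap of this pair moves by 0.6 kcal/mol, which lies within the 0.6 kcal/mol that covers eight cases of ten; and the order stands: the lower barrier is the trifluoromethyl member's at B3LYP-D3(BJ)/def2-SVP and at B3LYP-D3(BJ)/def2-TZVP.

How often such an estimate holds was counted on some computed cases of the class; for further cases it may hold less often.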